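Start with the drawing and ask what stands on the reacting atoms: `Clc1cccc([N:4]=[N+:5]=[N-:3])c1.CS(=O)(=O)[C:6]#[N:7]>>CS(=O)(=O)[c:6]1[n:4](-c2cccc(Cl)c2)[n:5][n:3][n:7]1`. As drawn, from left to right, this step is a 1,3-dipolar cycloaddition of an organic azide to a cyano group.

What do you have on the azide side? In `Clc1cccc([N:4]=[N+:5]=[N-:3])c1` the chain of three nitrogens runs N4, N5, N3. N4 carries a benzene ring, and that ring has a chlorine in the meta position to N4. N5, in the middle of the chain, has the formal positive charge. N3, at the end, has the formal negative charge and carries no substituent.

And the partner? In `CS(=O)(=O)[C:6]#[N:7]` the cyano carbon C6 is bonded to the sulfur of a methylsulfonyl group, and that sulfur also carries two oxygens and a methyl group. N7 is the cyano nitrogen, triply bonded to C6 and bearing nothing else.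

Which bonds must form? There are two: N4-C6 joins the ring-bearing end of the azide to the carbon with the sulfonyl group, and N3-N7 joins the bare end of the azide to the cyano nitrogen.

Where does that leave you? With `CS(=O)(=O)[c:6]1[n:7][n:3][n:5][n:4]1-c1cccc(Cl)c1`, a tetrazole, whose new five-membered ring is made up of C6, N4, N5, N3 and N7. C6 now bears the methylsulfonyl group and two ring nitrogens, N4 bears the chlorophenyl ring, and C6-N7 is a ring bond where the cyano group had a triple bond.

Geometries from B3LYP-D3(BJ)/def2-SVP; on them electronic energies in the gas phase, barriers from the separated molecules. This step's barrier reads 9.5 kcal/mol at B3LYP-D3(BJ)/def2-SVP and 16.0 kcal/mol at B3LYP-D3(BJ)/def2-TZVP, a move by +6.5 kcal/mol. In its class the 31 steps computed alike have a median move of +5.4 kcal/mol; eight of ten moves range from +4.5 kcal/mol to +7.5 kcal/mol: this step lies inside that span. The class's median added to the barrier at B3LYP-D3(BJ)/def2-SVP estimates the barrier at B3LYP-D3(BJ)/def2-TZVP for a next step computed alike, 2.1 kcal/mol being the allowance: in the class itself that held for eight of ten or more of the steps. Taken as it is, this step's barrier at B3LYP-D3(BJ)/def2-SVP misses the one at B3LYP-D3(BJ)/def2-TZVP by 6.5 kcal/mol; the sum comes to 14.9 kcal/mol with the median, 1.1 kcal/mol away: within the allowance. This step belongs to the 31 steps counted.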